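`CC1(CC#N)C[C:5](=[O+:3][O-:9])C1`

Which bonds have to be made and broken among C5, O3 and O9 in `CC1(CC#N)C[C:5](=[O+:3][O-:9])C1>>CC1(CC#N)C[C:5]2(C1)[O:3][O:9]2`? The step drawn here, read from left to right, is a closure of a carbonyl oxide to a dioxirane. Take the left side with me. You have a four-membered carbon ring, and C5 is one of its corners, joined to two ring methylene groups. The remaining ring carbon bears a methyl group and a methylene arm that ends in the cyano group. At C5 hangs a chain of two oxygens: O3 is double-bonded to C5 and carries the formal positive charge, and O9 is bonded to O3 alone and carries the formal negative charge. What has to be made? C5-O9 forms, the one new bond of the step. What has to be broken? As drawn, no bond is lost outright: C5-O3 drops to a single bond. What is new on the right? You now see a three-membered ring of C5, O3 and O9, sharing C5 with the four-membered ring; C5 bears two oxygens, and both formal charges are gone. Counted from the reactant at its lowest located minimum: electronic energies, gas phase, geometries from B3LYP-D3(BJ)/def2-SVP throughout. 19.9 kcal/mol at B3LYP/def2-SVP, 19.8 kcal/mol at B3LYP-D3(BJ)/def2-SVP: this step's barrier moves by -0.1 kcal/mol between the two. Computed alike, 32 steps of its class show a median move of 0.0 kcal/mol; eight of ten moves range from -0.9 kcal/mol to +0.3 kcal/mol: this step lies inside that span. The class's median move is small, 0.0 kcal/mol, so it is the allowance that counts; for a next step computed alike, put the B3LYP-D3(BJ)/def2-SVP barrier at the B3LYP/def2-SVP barrier plus the class's median, allowance 0.9 kcal/mol: no fewer than eight of ten counted steps lay within the allowance. With nothing added this step's barriers at B3LYP/def2-SVP and at B3LYP-D3(BJ)/def2-SVP lie 0.1 kcal/mol apart; the class's median added gives a sum of 19.9 kcal/mol, 0.1 kcal/mol away: within the allowance. This step does not belong to the 32 steps counted.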